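Let us begin at the reactant end of the path, where every bond still stands as drawn on the left of this reaction: `C[c:3]1[n:4][cH:6][cH:9][n:7][n:2]1.COC[C:5](C)=[CH2:8]>>COC[C@:5]1(C)[C@@:3]2(C)[N:4]=[CH:6][C@H:9]([N:7]=[N:2]2)[CH2:8]1`. The step drawn here, read from left to right, is a Diels-Alder reaction of an azine with an alkene.

What do you have in front of you on that left side? Two molecules. The azine is a six-membered ring of three nitrogen atoms and three carbon atoms. Walk round it and you meet C3, N4, C6, C9, N7 and N2, and then you are back at C3. The alkene has its double bond between C5 and C8.

Which ring atoms take part in the new bonds? C3 and C9, which stand opposite each other in the ring. C3 is joined to C5, so the C3-C5 bond forms. C9 is joined to C8, so the C9-C8 bond forms. These are the two new bonds, and no bond is lost outright in the drawing.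

What happens to the bonds already there? You can read that from the right side. C5-C8 drops to a single bond. In the ring, C3-N2, C3-N4, N7-C9 and C6-C9 each drop to a single bond, while N2-N7 rises to a double bond and N4-C6 rises to a double bond. The product is a bicycle with C3 and C9 as its bridgeheads. Three bridges of two atoms each link them: N2 and N7, N4 and C6, C5 and C8.

Now look at what each reacting atom carries. C3 bears a methyl group and has the ring nitrogens N2 and N4 on either side. C9 bears one hydrogen, with N7 and C6 as its ring neighbours, and C6 bears one hydrogen too. On the alkene, C5 bears a methyl group and a methoxymethyl group, whose ether oxygen stands one carbon away from C5. C8 is a methylene end with two hydrogens. So the C3-C5 bond joins two carbons that carry no hydrogen in the product, and the C9-C8 bond joins a carbon with one hydrogen to a carbon with two.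

How far a bond has come means the share that it has made of its change in Wiberg bond order between the path's two ends; energies are electronic, at B3LYP-D3(BJ)/def2-SVP, in the gas phase, counted from the complex of the two partners. This step's barrier is 24.6 kcal/mol and its reaction energy -3.1 kcal/mol. At the saddle point C3-C5 measures 2.30 Å (bond order 0.32) and C9-C8 measures 2.01 Å (bond order 0.47). At the saddle point the two forming bonds have come 43% of their way on the mean; its class, 210 steps computed alike, has a median of 42%, with eight of ten from 39% to 44%: this step lies at the upper edge of that span. These steps split at their median reaction energy, -7.0 kcal/mol: the more downhill half has its saddle points at a median of 41%, the other half at 43%: in this class the bonds have come less far at the saddle points of the more downhill steps; this step is of the less downhill half. Its class beside two others computed alike, in the order of their median reaction energies; each gives that median and the median of how far the bonds have come at the saddle points: 166 steps of the kind a 1,3-dipolar cycloaddition of a nitrile ylide to an alkene: -61.9 kcal/mol, 23%; 195 steps of the kind a rearrangement of an isocyanide to a nitrile: -19.3 kcal/mol, 61%; this step's own class, 210 steps: -7.0 kcal/mol, 42%. For steps of this kind the more reliable ωB97M-V/def2-TZVP puts the reaction energy about 6 kcal/mol lower than B3LYP-D3(BJ)/def2-SVP does, which would make it about -9 kcal/mol for this step. At ωB97M-V/def2-TZVP the median reaction energy for this step's class would be about -13 kcal/mol in place of -7.0 kcal/mol. At ωB97M-V/def2-TZVP the median reaction energy for the 1,3-dipolar cycloaddition of a nitrile ylide to an alkene would be about -70 kcal/mol in place of -61.9 kcal/mol.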